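Take the drawing and read off the groups around the reacting atoms: `N#C[c:7]1[cH:2][cH:5]o[cH:1]1.O=C1C=C(Br)C(=O)[CH:6]=[CH:8]1>>N#C[C:7]1=[CH:2][C@@H:5]2O[C@H:1]1[C@H:8]1C(=O)C=C(Br)C(=O)[C@@H:6]21`. In the five-membered ring, C1 and C5 both sit next to the ring oxygen, and the cyano group stands on C7, beside C1. In the six-membered ring, C6 and C8 are the two hydrogen-bearing carbons of one double bond. Each is next to a carbonyl carbon, and the bromine stands on the other ring double bond. What has to happen? C5-C6 and C1-C8 form, C2-C7 rises to a double bond, and C6-C8 drops to a single bond. The reacting atoms make a ring of six atoms at the transition state, in the exo arrangement. As drawn, from left to right, this step is a Diels-Alder reaction.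

What would you expect from these structures? The forecaster reasoned that the six-membered ring would be a strongly electron-poor partner, and it thought the bromine would withdraw further. It expected the cyano group to depress the donor orbital of the other ring and slow the step. It also expected the five-membered ring to give up its ring stabilisation reluctantly. Turning two pi bonds into two sigma bonds should release energy. The forecaster judged that the lost ring stabilisation and the bridged framework would cancel part of that gain. It expected the step to end downhill.

So how high is the climb? The setting, unless another is named: electronic energy, ωB97M-V/def2-TZVP//B3LYP-D3(BJ)/def2-SVP, the gas phase, with a barrier measured from the separated molecules. For this step the calculation gives a barrier that comes to 17.6 kcal/mol in electronic energy above the separated molecules at ωB97M-V/def2-TZVP//B3LYP-D3(BJ)/def2-SVP in the gas phase. The blind forecast of 19.0 kcal/mol for the barrier in electronic energy above the separated molecules at ωB97M-V/def2-TZVP//B3LYP-D3(BJ)/def2-SVP in the gas phase turned out 1.4 kcal/mol too high, which counts as a hit.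

What happens as you change the kind of energy? Zero-point energy brings a barrier that comes to 18.6 kcal/mol in electronic energy with zero-point energy above the separated molecules at ωB97M-V/def2-TZVP//B3LYP-D3(BJ)/def2-SVP in the gas phase. Enthalpy comes next, with a barrier that comes to 18.2 kcal/mol in enthalpy above the separated molecules at ωB97M-V/def2-TZVP//B3LYP-D3(BJ)/def2-SVP in the gas phase. The free energy of activation is the gap in Gibbs free energy between the transition state and the starting point, the quantity that enters a rate expression. Here you find a barrier that comes to 31.9 kcal/mol in free energy (harmonic, 1 atm) above the separated molecules at ωB97M-V/def2-TZVP//B3LYP-D3(BJ)/def2-SVP in the gas phase. Grimme's treatment of the low modes brings a barrier that comes to 32.8 kcal/mol in free energy (low modes after Grimme, 1 atm) above the separated molecules at ωB97M-V/def2-TZVP//B3LYP-D3(BJ)/def2-SVP in the gas phase. Changing the standard state gives a barrier that comes to 30.0 kcal/mol in free energy (harmonic, 1 M) above the separated molecules at ωB97M-V/def2-TZVP//B3LYP-D3(BJ)/def2-SVP in the gas phase. With both changes you reach a barrier that comes to 30.9 kcal/mol in free energy (low modes after Grimme, 1 M) above the separated molecules at ωB97M-V/def2-TZVP//B3LYP-D3(BJ)/def2-SVP in the gas phase.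

And where do you start counting? The partners can also start as a complex, and then you have a barrier that comes to 23.5 kcal/mol in electronic energy above the complex of the two partners at ωB97M-V/def2-TZVP//B3LYP-D3(BJ)/def2-SVP in the gas phase. The same zero in free energy yields a barrier that comes to 27.0 kcal/mol in free energy (harmonic, 1 M) above the complex of the two partners at ωB97M-V/def2-TZVP//B3LYP-D3(BJ)/def2-SVP in the gas phase. How far apart do the two zeros lie at the geometry level? Counted from the complex of the two partners the barrier in electronic energy at B3LYP-D3(BJ)/def2-SVP in the gas phase is 8.1 kcal/mol higher than counted from the separated molecules. The depth of the complex is no sharp number here: in a double-zeta basis close partners borrow each other's basis functions, and that lowers both the complex and the transition state by a few kcal/mol against the separated molecules.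

Where does the step lead? The two sides show a reaction energy of -11.1 kcal/mol in electronic energy between the separate, relaxed molecules of the two sides at ωB97M-V/def2-TZVP//B3LYP-D3(BJ)/def2-SVP in the gas phase. The blind forecast of -12.0 kcal/mol for the reaction energy in electronic energy between the separate, relaxed molecules of the two sides at ωB97M-V/def2-TZVP//B3LYP-D3(BJ)/def2-SVP in the gas phase turned out 0.9 kcal/mol too low, which counts as a hit. The path shows a reaction energy of -5.1 kcal/mol in electronic energy between the minima at the two ends of the path at ωB97M-V/def2-TZVP//B3LYP-D3(BJ)/def2-SVP in the gas phase. The geometry level shows a reaction energy of 1.8 kcal/mol in electronic energy between the minima at the two ends of the path at B3LYP-D3(BJ)/def2-SVP in the gas phase.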